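What could the forecaster see, and what could it not? It saw the structures, the bonds that change, the level and the medium, and it saw no number of the calculation. The reaction as drawn is `C[NH:7][CH2:8][C@@:2](C)(N)[N:9](C)C>>C[NH:7][C@@:2](C)(N)[CH2:8][N:9](C)C`. On the left, the methylene carbon C8 joins C2 to N7, a nitrogen with one methyl group and one hydrogen. C2 also carries a methyl group, a primary amino group and N9, a nitrogen with two methyl groups. On the right, N7 sits on C2 and N9 sits on C8. So C2-N7 and C8-N9 form, while C2-N9 and C8-N7 break. The two carbons stay bonded to each other.

From these structures the forecaster reasoned that the two nitrogens would trade places in a single event. It reasoned that both would have to bridge the carbon-carbon bond at once. The forecaster thought the nitrogen lone pairs would ease the migration. It expected two bonds to be partly broken at the same moment, and it judged that neither carbon would hold a well delocalised cation, which is mistaken for C2, where the primary amino group can delocalise a positive charge as an iminium ion. The forecaster expected a barrier in the range typical of concerted double migrations. The forecaster judged the energy change to be close to neutral, and it concluded that the transition state should sit centrally. The two bonds at C8 should then be of similar length, each stretched past a normal single bond and short of complete separation. The forecaster expected C8-N9 to be marginally the longer of the two.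

What has to be known before anything else? Is there one passage from reactant to product, or does something stop along the way? The path runs in one stage, through a saddle point with a single imaginary frequency of 843i cm-1. The reacting atoms C2, C8, N7 and N9 form a ring of four atoms there. Which bonds carry that motion? Of the stretching of the four forming and breaking bonds in the imaginary mode, C8-N7 makes up 47%, and of the stretching of the four forming and breaking bonds in the imaginary mode, C8-N9 makes up 44%.

The bonds at C8 are therefore the place to start measuring. Take the bond that forms there: the optimised structures have C8-N9 measuring 1.44 Å at the product end of the path and C8-N9 measuring 2.00 Å at the transition state. The forecast of 2.00 Å for C8-N9 came out exactly right, which counts as a hit. And the bond that breaks at the same carbon? Its two computed values are C8-N7 measuring 1.45 Å at the reactant end of the path and C8-N7 measuring 1.92 Å at the transition state. The forecast of 1.95 Å for C8-N7 came out 0.03 Å too long, which counts as a hit.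

What happens at C2, where C2-N9 breaks and C2-N7 forms? Here the calculation has C2-N9 measuring 1.49 Å at the reactant end of the path and C2-N9 measuring 2.42 Å at the transition state. The other bond at C2 shows C2-N7 measuring 1.48 Å at the product end of the path and C2-N7 measuring 2.26 Å at the transition state.

Distances alone say where the atoms stand, and a sceptic wants to know how much bonding remains at each contact. Bond orders are Wiberg bond orders in the IAO basis and charges are IAO charges, at B3LYP-D3(BJ)/def2-SVP. At the saddle point, the bond order of C2-N7 at the transition state, 0.24, is smaller than that of C8-N9, 0.37, and the bond order of C8-N7 at the transition state, 0.43, is larger than that of C2-N9, 0.16. How far has each bond come? C2-N7 has covered 23% of the way to its product bond order at the transition state, and C8-N9 has covered 36% of the way to its product bond order. C2-N9 has covered 87% of the way to its product bond order, and C8-N7 has covered 59% of the way to its product bond order. Set side by side, C2-N9 is further along than C2-N7 at the transition state, and C8-N7 is further along than C8-N9 at the transition state. Where, then, does the saddle point stand between the two ends? On average the four forming and breaking bonds stand at 51% of their change in bond order at the transition state. The blind forecast that the transition state would be central holds: the saddle point is central.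

What do the two nitrogens carry in charge while this happens? For N9 the calculation places -0.27 e on N9 at the reactant end of the path and -0.42 e on N9 at the transition state. For N7 the values are -0.40 e on N7 at the reactant end of the path and -0.53 e on N7 at the transition state.

That leaves the energy, and it needs a convention. What follows is electronic energy at ωB97M-V/def2-TZVP on geometries from B3LYP-D3(BJ)/def2-SVP in the gas phase wherever nothing else is named, with each barrier counted from the minimum at the reactant end of the path. How do the two ends of the path compare? The exchange comes with a 0.9 kcal/mol reaction energy in electronic energy between the minima at the two ends of the path at ωB97M-V/def2-TZVP//B3LYP-D3(BJ)/def2-SVP in the gas phase. And what does it cost to reach the saddle point? The climb is a barrier in electronic energy above the minimum at the reactant end of the path at ωB97M-V/def2-TZVP//B3LYP-D3(BJ)/def2-SVP in the gas phase that comes to 98.4 kcal/mol. The blind forecast of 58.0 kcal/mol for the barrier in electronic energy above the minimum at the reactant end of the path at ωB97M-V/def2-TZVP//B3LYP-D3(BJ)/def2-SVP in the gas phase came out 40.4 kcal/mol too low.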